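Student: How far does the barrier of this step differ from one level of theory to another?

Tutor: Take the step as drawn: `CCC[C:2]#[N+:9][S-:8].c1coc([CH:5]=[CH2:4])c1>>CCC[C:2]1=[N:9][S:8][C@@H:5](c2ccco2)[CH2:4]1`. C2 carries a propyl chain and is joined by a triple bond to N9, which bears a positive formal charge and is bonded to S8, which bears a negative one. In the other molecule, C5 carries the furan ring, attached through the ring carbon next to the oxygen, and C4 is the methylene end of the double bond. The step drawn here, read from left to right, is a 1,3-dipolar cycloaddition of a nitrile sulfide to an alkene.

Two bonds form, C2-C4 and S8-C5, and they close a five-membered ring of C2, N9, S8, C5 and C4. C2-N9 drops to a double bond, and C4-C5 drops to a single bond. The saddle point and the minima on both sides were optimised at B3LYP-D3(BJ)/def2-SVP, and each other level here is a single point on those geometries.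

Three questions are open. How high is the barrier at the level of the geometry? What does each of the other levels give for this one saddle point? By how much does each of them differ from the geometry's own level?

The level is B3LYP-D3(BJ)/def2-SVP in the gas phase and the energies are given in electronic energy, unless something else is named; a barrier is counted from the separated molecules. The calculation finds a barrier in electronic energy above the separated molecules at B3LYP-D3(BJ)/def2-SVP in the gas phase that comes to 2.0 kcal/mol. The next level has another basis set, and its single point yields a barrier in electronic energy above the separated molecules at B3LYP-D3(BJ)/6-31G(d)//B3LYP-D3(BJ)/def2-SVP in the gas phase that comes to 2.4 kcal/mol. A second functional on the original basis set comes next, with a barrier in electronic energy above the separated molecules at PBE0-D3(BJ)/def2-SVP//B3LYP-D3(BJ)/def2-SVP in the gas phase that comes to 1.8 kcal/mol and a barrier in electronic energy above the complex of the two partners at PBE0-D3(BJ)/def2-SVP//B3LYP-D3(BJ)/def2-SVP in the gas phase that comes to 11.8 kcal/mol. Keep basis-set superposition in mind: with a double-zeta basis, partners that sit close use each other's basis functions, so the complex and the saddle point both come out a few kcal/mol too low relative to the separated molecules. The last level has its own functional and its own basis set. Its single point delivers a barrier in electronic energy above the separated molecules at ωB97X-D/def2-TZVP//B3LYP-D3(BJ)/def2-SVP in the gas phase that comes to 9.6 kcal/mol.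

Now the reaction energies, taken in the same order. The step has a -39.9 kcal/mol reaction energy in electronic energy between the separate, relaxed molecules of the two sides at B3LYP-D3(BJ)/def2-SVP in the gas phase. With the other basis set, the calculation arrives at a -40.6 kcal/mol reaction energy in electronic energy between the separate, relaxed molecules of the two sides at B3LYP-D3(BJ)/6-31G(d)//B3LYP-D3(BJ)/def2-SVP in the gas phase. The second functional brings a -48.8 kcal/mol reaction energy in electronic energy between the separate, relaxed molecules of the two sides at PBE0-D3(BJ)/def2-SVP//B3LYP-D3(BJ)/def2-SVP in the gas phase. The last single point yields a -44.5 kcal/mol reaction energy in electronic energy between the separate, relaxed molecules of the two sides at ωB97X-D/def2-TZVP//B3LYP-D3(BJ)/def2-SVP in the gas phase.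

That leaves your question itself, the barrier at each level set against the geometry's own level. Start with the basis set: going from B3LYP-D3(BJ)/def2-SVP to B3LYP-D3(BJ)/6-31G(d)//B3LYP-D3(BJ)/def2-SVP, in electronic energy in the gas phase, moves the barrier, counted from the separated molecules, by 0.4 kcal/mol, which counts as about the same. For the second functional, going from B3LYP-D3(BJ)/def2-SVP to PBE0-D3(BJ)/def2-SVP//B3LYP-D3(BJ)/def2-SVP, in electronic energy in the gas phase, moves the barrier, counted from the separated molecules, by 0.2 kcal/mol, which counts as about the same. For the last level, going from B3LYP-D3(BJ)/def2-SVP to ωB97X-D/def2-TZVP//B3LYP-D3(BJ)/def2-SVP, in electronic energy in the gas phase, raises the barrier, counted from the separated molecules, by 7.6 kcal/mol.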